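Notes to self on this one step. The forecaster had no number from the calculation to go on. It saw the structures, the bonds that change, the level, the medium and what was asked. Here is the step as drawn: `FC(F)(F)[C:8]([CH:9]=[CH2:4])=[CH2:1].c1cncc(C[CH:7]=[O:2])c1>>FC(F)(F)[C:8]1=[CH:9][CH2:4][O:2][C@H:7](Cc2cccnc2)[CH2:1]1`. As drawn, from left to right, this step is a hetero-Diels-Alder reaction of a diene with a heterodienophile. Partner A is `[CH2:4]=[CH:9][C:8](=[CH2:1])C(F)(F)F`, which bears C1, C4, C8 and C9, and partner B is `[O:2]=[CH:7]Cc1cccnc1`, which bears O2 and C7.

Reading the drawing: the trifluoromethyl group stands on C8, and C8 is bonded to C1 and C9. C7 is the aldehyde carbon of partner B, double-bonded to O2 and carrying the pyridylmethyl group. C1-C7 and C4-O2 form, and the drawn product has a six-membered ring made of C1, C8, C9, C4, O2 and C7. C8-C9 rises to a double bond, while C1-C8, C9-C4 and C7-O2 each drop to a single bond.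

Now the forecast, height of the barrier to begin with. The forecaster reasoned that the trifluoromethyl group would pull electron density out of the diene. It expected a sluggish addition to a carbonyl that should be electron-poor already. It reasoned that an aldehyde should be a reluctant partner without acid activation, because its carbonyl pi bond should be strong and poorly polarizable. Both factors should push the barrier up.

On the geometry, the forecaster expected the two forming bonds to be uneven. It reasoned that C7 should be the electrophilic end, with C1-C7 the shorter and more developed contact. The forecaster judged the carbonyl oxygen a poor nucleophile toward C4, and it expected C4-O2 to stay stretched relative to its final value. It concluded that the substituents should make the addition neither strongly early nor product-like, and that the transition state should stand in the central region.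

Geometry of the saddle point, one bond at a time. The optimised structure has a C1-C7 distance of 2.09 Å at the transition state; the forecast of 2.10 Å for C1-C7 was 0.01 Å too long, which counts as a hit. At the oxygen end the saddle point has a C4-O2 distance of 1.98 Å. The forecast of 2.25 Å for C4-O2 was 0.27 Å too long. The guess that C1-C7 would be the shorter of the two contacts does not hold. For scale, the other end of the path has a C1-C7 distance of 1.53 Å at the product end of the path and a C4-O2 distance of 1.41 Å.

Next, how far the bonds have come. For these numbers, charges are IAO charges and bond orders are Wiberg bond orders in the IAO basis, at B3LYP-D3(BJ)/def2-SVP. The path runs in one stage. At the saddle point the calculation has C1-C7 with a bond order of 0.44 at the transition state and C4-O2 with a bond order of 0.38. The old diene frame shows C8-C9 with a bond order of 1.39, C1-C8 with a bond order of 1.41 and C9-C4 with a bond order of 1.45. The aldehyde unit shows C7-O2 with a bond order of 1.45. C1-C7 stands at 44% of its change in bond order, and C4-O2 stands at 38% of its change in bond order. The two forming bonds have made 41% of their change in bond order on average, with a synchronicity of 0.93 at the transition state. The blind forecast that the transition state would be central holds: the saddle point is central.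

Charges, each atom at both places. At C4 the calculation has a charge of -0.26 e on C4 at the reactant end of the path and a charge of -0.11 e on C4 at the transition state. Its new partner O2 shows a charge of -0.38 e on O2 at the reactant end of the path and a charge of -0.42 e on O2 at the transition state. On the carbon-carbon side, the diene terminus has a charge of -0.26 e on C1 at the reactant end of the path and a charge of -0.29 e on C1 at the transition state. The aldehyde carbon has a charge of 0.28 e on C7 at the reactant end of the path and a charge of 0.18 e on C7 at the transition state. Per molecule, partner A has given up 0.16 e of charge at the transition state, and partner B has taken up 0.16 e of charge at the transition state.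

Energies now, with the convention stated once: unless something else is named, an energy here is an electronic energy with zero-point energy at ωB97M-V/def2-TZVP on geometries from B3LYP-D3(BJ)/def2-SVP in the gas phase and a barrier is counted from the separated molecules. The whole step comes with a reaction energy that comes to -27.0 kcal/mol in electronic energy with zero-point energy between the separate, relaxed molecules of the two sides at ωB97M-V/def2-TZVP//B3LYP-D3(BJ)/def2-SVP in the gas phase. Taking the two molecules apart at the saddle point, the calculation finds an electronic distortion energy of partner A of 25.5 kcal/mol at B3LYP-D3(BJ)/def2-SVP in the gas phase. The aldehyde side comes with an electronic distortion energy of partner B of 14.0 kcal/mol at B3LYP-D3(BJ)/def2-SVP in the gas phase. Opposite these stands an electronic interaction energy of -23.0 kcal/mol between the two distorted partners at the transition state at B3LYP-D3(BJ)/def2-SVP in the gas phase.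

Last item, the climb itself. With the saddle point and the minima on both sides kept as optimised at B3LYP-D3(BJ)/def2-SVP, the barrier in electronic energy with zero-point energy above the separated molecules in the gas phase comes to 18.6 kcal/mol at B3LYP-D3(BJ)/def2-SVP, 17.5 kcal/mol at B3LYP-D3(BJ)/6-31G(d), 24.5 kcal/mol at M06-2X/6-311+G(d,p), 21.1 kcal/mol at M06-2X/6-31G(d) and 25.8 kcal/mol at ωB97M-V/def2-TZVP. The blind forecast of 30.0 kcal/mol for the barrier in electronic energy with zero-point energy above the separated molecules at ωB97M-V/def2-TZVP//B3LYP-D3(BJ)/def2-SVP in the gas phase was 4.2 kcal/mol too high.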